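`FC(F)(F)[C:6]([CH:5]=[CH2:9])=[O:3].C[C:8](c1c(F)c(F)c(F)c(F)c1F)=[CH2:4]`

Let us start with what stands on the board. In the first molecule a trifluoromethyl group sits on the carbonyl carbon C6, which also bears O3 and the vinyl unit of C5 and C9. In the second molecule C8 carries a methyl group and a pentafluorophenyl ring, and its methylene end is C4. We write the step out in full: `FC(F)(F)[C:6]([CH:5]=[CH2:9])=[O:3].C[C:8](c1c(F)c(F)c(F)c(F)c1F)=[CH2:4]>>C[C@:8]1(c2c(F)c(F)c(F)c(F)c2F)[CH2:9][CH:5]=[C:6](C(F)(F)F)[O:3][CH2:4]1`

As drawn, from left to right, this step is a hetero-Diels-Alder reaction of a heterodiene with an alkene.

Reading the two sides, we see that C9-C8 and O3-C4 form, closing a ring of six atoms in the product. In that ring C5-C6 is drawn as the double bond, while C6-O3, C9-C5 and C8-C4 are drawn as single bonds.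

What did the forecaster make of this from the structures alone? The forecaster reasoned that C8 would become a quaternary carbon and lose its aryl conjugation. It reasoned that the C5-C6 double bond with its trifluoromethyl group would be a weaker pi bond than the original carbonyl. The forecaster expected both features to push the barrier up. It expected a moderately exothermic reaction once the two new sigma bonds were counted against the two lost pi bonds.

How high is the saddle point? Here the level is ωB97M-V/def2-TZVP//B3LYP-D3(BJ)/def2-SVP in the gas phase, energies are told in electronic energy and a barrier is measured from the separated molecules, save where something else is named. The calculation gives a 27.3 kcal/mol barrier in electronic energy above the separated molecules at ωB97M-V/def2-TZVP//B3LYP-D3(BJ)/def2-SVP in the gas phase. The blind forecast of 20.0 kcal/mol for the barrier in electronic energy above the separated molecules at ωB97M-V/def2-TZVP//B3LYP-D3(BJ)/def2-SVP in the gas phase was 7.3 kcal/mol too low.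

Now we walk through the kinds of energy. Next in line is a 29.4 kcal/mol barrier in electronic energy with zero-point energy above the separated molecules at ωB97M-V/def2-TZVP//B3LYP-D3(BJ)/def2-SVP in the gas phase. The activation term that comes after it is the heat taken up at constant pressure on the way to the saddle point. Here we have a 28.4 kcal/mol barrier in enthalpy above the separated molecules at ωB97M-V/def2-TZVP//B3LYP-D3(BJ)/def2-SVP in the gas phase. For free energy, the harmonic treatment gives a 44.1 kcal/mol barrier in free energy (harmonic, 1 atm) above the separated molecules at ωB97M-V/def2-TZVP//B3LYP-D3(BJ)/def2-SVP in the gas phase. Treating the low modes after Grimme gives a 44.8 kcal/mol barrier in free energy (low modes after Grimme, 1 atm) above the separated molecules at ωB97M-V/def2-TZVP//B3LYP-D3(BJ)/def2-SVP in the gas phase. Changing the standard state brings a 42.2 kcal/mol barrier in free energy (harmonic, 1 M) above the separated molecules at ωB97M-V/def2-TZVP//B3LYP-D3(BJ)/def2-SVP in the gas phase with harmonic modes. With Grimme's low modes the same change brings a 42.9 kcal/mol barrier in free energy (low modes after Grimme, 1 M) above the separated molecules at ωB97M-V/def2-TZVP//B3LYP-D3(BJ)/def2-SVP in the gas phase.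

Now we hold the structures fixed and change the level. Level after level on the same structures (the saddle point and the minima on both sides, from B3LYP-D3(BJ)/def2-SVP), the barrier in electronic energy above the separated molecules in the gas phase reads 18.3 kcal/mol at B3LYP-D3(BJ)/def2-SVP, 27.8 kcal/mol at B3LYP/6-31G(d), 21.7 kcal/mol at M06-2X/6-31G(d) and 27.3 kcal/mol at ωB97M-V/def2-TZVP. Set against B3LYP-D3(BJ)/def2-SVP, B3LYP/6-31G(d)//B3LYP-D3(BJ)/def2-SVP raises the barrier, counted from the separated molecules, by 9.5 kcal/mol; both barriers are in electronic energy in the gas phase. Set against B3LYP-D3(BJ)/def2-SVP, M06-2X/6-31G(d)//B3LYP-D3(BJ)/def2-SVP raises the barrier, counted from the separated molecules, by 3.4 kcal/mol; both barriers are in electronic energy in the gas phase.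

Solvent comes last. The barrier, counted from the separated molecules, moves by 0.9 kcal/mol on the way from the gas phase into a conductor-like polarizable continuum model of acetonitrile, at B3LYP-D3(BJ)/def2-SVP, in electronic energy: the two values count as about the same. The barrier, counted from the separated molecules, moves by 0.5 kcal/mol on the way from the gas phase into the SMD (solvation model based on density) continuum model of acetonitrile, at B3LYP-D3(BJ)/def2-SVP, in electronic energy: the two values count as about the same. The second solvent comes next. The barrier, counted from the separated molecules, moves by 0.6 kcal/mol on the way from the gas phase into a conductor-like polarizable continuum model of toluene, at B3LYP-D3(BJ)/def2-SVP, in electronic energy: the two values count as about the same. The barrier, counted from the separated molecules, moves by 0.7 kcal/mol on the way from the gas phase into the SMD (solvation model based on density) continuum model of toluene, at B3LYP-D3(BJ)/def2-SVP, in electronic energy: the two values count as about the same.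

Where does the step lead? The path shows a -22.9 kcal/mol reaction energy in electronic energy between the minima at the two ends of the path at ωB97M-V/def2-TZVP//B3LYP-D3(BJ)/def2-SVP in the gas phase. The geometry's level shows a -19.9 kcal/mol reaction energy in electronic energy between the minima at the two ends of the path at B3LYP-D3(BJ)/def2-SVP in the gas phase. The two sides show a -29.2 kcal/mol reaction energy in electronic energy between the separate, relaxed molecules of the two sides at ωB97M-V/def2-TZVP//B3LYP-D3(BJ)/def2-SVP in the gas phase. The blind forecast of -20.0 kcal/mol for the reaction energy in electronic energy between the separate, relaxed molecules of the two sides at ωB97M-V/def2-TZVP//B3LYP-D3(BJ)/def2-SVP in the gas phase was 9.2 kcal/mol too high.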